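The groups on and beside the reacting carbons can be read directly from the drawn reaction, `O=c1o[cH:2][cH:6][cH:7][cH:5]1.Cc1ccc([CH:8]=[CH2:4])cc1>>Cc1ccc([C@H:8]2[C@@H:5]3C(=O)O[C@@H:2]([CH:6]=[CH:7]3)[CH2:4]2)cc1`. The step drawn here, read from left to right, is a Diels-Alder reaction of a 2-pyrone with an alkene.

The pyrone is `O=c1o[cH:2][cH:6][cH:7][cH:5]1`, a six-membered ring of five carbons and one oxygen. Four of its ring carbons carry labels, C2, C6, C7 and C5 in that order along the ring, and each of these bears one hydrogen. The two ends of that stretch differ in what stands beside them. C2 is bonded directly to the ring oxygen, and that oxygen links it to the carbonyl carbon. C5 is bonded directly to the carbonyl carbon, so the ester group of the ring joins C2 and C5 through two atoms. The interior carbons C6 and C7 carry hydrogen and no other group.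

The alkene is `Cc1ccc([CH:8]=[CH2:4])cc1`. C8 bears one hydrogen and a para-tolyl group, a benzene ring with a methyl group opposite the point of attachment. C4 is a methylene end with two hydrogens and no substituent. Each partner therefore has two unlike ends.

The product is `Cc1ccc([C@H:8]2[C@@H:5]3C(=O)O[C@@H:2]([CH:6]=[CH:7]3)[CH2:4]2)cc1`, and two bonds form on the way to it. C5-C8 forms between the carbon beside the carbonyl group and the carbon bearing the para-tolyl group. C2-C4 forms between the carbon beside the ring oxygen and the methylene end. No bond breaks in this direction. The remaining changes are changes of order, read with the pyrone written in alternating double bonds: C5-C7 drops to a single bond, C6-C2 drops to a single bond, C7-C6 rises to a double bond, and C8-C4 drops to a single bond.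

In the product, C2 and C5 are the bridgeheads of a bicyclic skeleton with three bridges of two atoms each: C6 and C7 with their double bond, C4 and C8, and the ring oxygen with the carbonyl carbon. C2 keeps the ring oxygen and now holds C4 as well. C5 keeps the carbonyl carbon and now holds C8, which still carries the para-tolyl group. C2, C5 and C8 are drawn as stereocentres, each with one hydrogen.

At B3LYP-D3(BJ)/def2-SVP in the gas phase: electronic energies, counted from the complex of the two partners; a bond's progress is the share made of its change in Wiberg bond order between the path's two ends. This step's barrier is 20.8 kcal/mol and its reaction energy -15.8 kcal/mol. At the saddle point C5-C8 measures 2.51 Å (bond order 0.25) and C2-C4 measures 1.98 Å (bond order 0.51). On the mean the two forming bonds have come 39% of their way at the saddle point; the 32 steps of its class computed alike show a median of 40%, eight of ten between 37% and 42%: this step lies inside that span. Cut in two at their median reaction energy, -13.6 kcal/mol, these steps part so: the more downhill half has its saddle points at a median of 40%, the other half at 42%: in this class the bonds have come less far at the saddle points of the more downhill steps; this step is of the more downhill half. Three classes computed alike, in the order of their median reaction energies, each with that median and with the median of how far the bonds have come at its saddle points: an addition of a singlet carbene to an alkyne (a cyclopropene forms), 83 steps: -66.5 kcal/mol, 25%; this step's class, 32 steps: -13.6 kcal/mol, 40%; a loss of carbon monoxide from a furan-2,3-dione to an alpha-oxoketene, 294 steps: +19.0 kcal/mol, 68%. Eight of ten or more of the steps of this step's class keep within 3 points of its median; allow for as much on a next step of the class; less far the more downhill that next step is. B3LYP-D3(BJ)/def2-SVP puts this step's reaction energy too high: on the same geometries ωB97M-V/def2-TZVP gives -23.0 kcal/mol. At ωB97M-V/def2-TZVP the median reaction energy for this step's class would be about -21 kcal/mol in place of -13.6 kcal/mol.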